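Which bonds have to be made and broken in `C[C:8](=O)[O:7]/[CH:2]=[CH:6]\[CH:4]=[N:9]\c1ccc(C#N)cc1>>C[C:8](=O)[N:9](c1ccc(C#N)cc1)/[CH:4]=[CH:6]\[CH:2]=[O:7]`, and what barrier does this step have?

The bond to be made is N9-C8, and the bond to be broken is O7-C8. As drawn, from left to right, this step is a 1,5-shift of an acyl group from oxygen to nitrogen.

Start with the reactant, a neutral open-chain molecule with an acetyl group at one end and a substituted benzene ring at the other. C8 is the carbonyl carbon of the acetyl group. It bears a methyl group and a doubly bonded oxygen, and its third neighbour is O7. The acetyl group and O7 form the ester of an enol. O7 is bonded to C2, and three carbons stand in a row from there: C2 has a double bond to C6, C6 has a single bond to C4, and C4 has a double bond to N9. C2, C6 and C4 each bear one hydrogen. N9 is an imine nitrogen, and its other neighbour is a benzene ring with a cyano group para to N9. In the reactant, four atoms lie along the chain between C8 and N9: O7, C2, C6 and C4.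

At C8, the methyl group and the doubly bonded oxygen stay in place, and the third neighbour changes from O7 to N9. Four bonds of the chain change their order in the same step. C4-C6 rises to a double bond and C2-O7 rises to a double bond, while N9-C4 drops to a single bond and C6-C2 drops to a single bond. The cyano-substituted ring stays on N9 throughout.

What is new in the product, `C[C:8](=O)[N:9](/[CH:4]=[CH:6]\[CH:2]=[O:7])c1ccc(C#N)cc1`, is an amide nitrogen and an aldehyde. N9 now bears three carbon neighbours: C8, C4 and a ring carbon. O7 is now the aldehyde oxygen on C2.

Counted from the reactant at its lowest located minimum; in this class one molecule passes through the saddle point; all at B3LYP-D3(BJ)/def2-SVP, geometries and harmonic frequencies too, as an ideal gas at 298.15 K and 1 atm. Added here are the changes in zero-point energy and thermal enthalpy and the entropy term, which is minus the temperature times the change in entropy. In electronic energy 14.0 kcal/mol, in free energy 16.1 kcal/mol: this reaction's correction comes to +2.1 kcal/mol. One molecule keeps its translation and nearly all its rotation: the entropy term alone comes to +3.1 kcal/mol. 96 reactions counted for the class: a median correction of +2.0 kcal/mol, four in five between +1.2 kcal/mol and +2.5 kcal/mol; here it lies inside that range. What to try on a further reaction of the class: add 2.0 kcal/mol, allow a margin of 0.8 kcal/mol; at least four cases in five stayed inside that. Here: 14.0 kcal/mol plus 2.0 kcal/mol makes 16.0 kcal/mol, against 16.1 kcal/mol computed: 0.1 kcal/mol apart, inside the margin.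

How often such an estimate holds was counted on some computed cases of the class; for further cases it may hold less often.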